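We put the step on the board: `[H]/N=[CH:5]\[CH2:2][CH:7](N)[NH2:8]>>N[CH:7]=[CH2:2].[H]/N=[CH:5]\[NH2:8]`.

The forecaster thought of a concerted four-center fragmentation on seeing these structures. Let us read the drawing with that thought beside it. C2 is a methylene group between C5 and C7. C5 carries a double bond to its nitrogen, and C7 carries two amino nitrogens, one of them N8. The new bond is N8-C5, while C2-C5 and C7-N8 break and C7-C2 rises to a double bond. N8 thus moves from C7 over to C5 and the chain is cut in two. The reacting atoms C2, C5, N8 and C7 form a ring of four atoms at the transition state.

The forecaster reasoned that a four-center array would be orbitally unfavorable. The forecaster argued that the barrier should therefore carry an intrinsic cost from that geometry. The forecaster judged that the substituents should help somewhat. The second amino group on C7 should push electron density toward the forming C7-C2 double bond as N8 departs. The imine carbon C5 should be a reasonable acceptor for the migrating nitrogen. These effects should lower the barrier against an unsubstituted hydrocarbon analogue, but they should leave the intrinsic cost of the four-membered geometry in place. The forecaster inferred one committed value for the barrier from this balance.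

The same reasoning reaches the geometry. At the transition state the breaking C2-C5 bond should be stretched. The forming N8-C5 bond should still be long, since the nitrogen would have to travel across the face of the four-membered ring. The forecaster concluded that breaking and forming should have come about equally far, so the transition state should stand centrally between the two ends of the path.

With all of that on the board, we turn to the calculation. We begin with the carbon-carbon bond that is cut. The computed path takes it from C2-C5 measuring 1.51 Å at the reactant end of the path to C2-C5 measuring 1.65 Å at the transition state. The forecast of 2.10 Å for C2-C5 was 0.45 Å too long.

Now we look at the new bond to the migrating nitrogen. The optimised structures give N8-C5 measuring 1.37 Å at the product end of the path and N8-C5 measuring 1.61 Å at the transition state. The forecast of 2.00 Å for N8-C5 was 0.39 Å too long.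

The third bond on our ring is the one that joins the nitrogen to its old carbon. Here we write down C7-N8 measuring 1.46 Å at the reactant end of the path and C7-N8 measuring 2.02 Å at the transition state.

Lengths are one measure, so let us ask how far each bond has come in its electrons. For that we need a convention: the charges are IAO charges and the bond orders are of Wiberg's kind, in the IAO basis, at B3LYP-D3(BJ)/def2-SVP. We read off N8-C5 with a bond order of 0.75 at the transition state, C2-C5 with a bond order of 0.79 and C7-N8 with a bond order of 0.43. Alongside these stands C7-C2 with a bond order of 1.08. We can turn the bond orders into progress. N8-C5 has covered 61% of the way to its product bond order, and C7-N8 has covered 58% of the way to its product bond order. C2-C5 has covered 22% of the way to its product bond order. The forecast that breaking and forming would have come about equally far does not hold for C2-C5, which has come less far than N8-C5. On average the three forming and breaking bonds stand at 47% of their change in bond order, with a synchronicity of 0.73 at the transition state.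

On the look of this structure as a whole, the blind forecast that the transition state would be central holds: this is a central transition state.

What about the course of events along the way? The path runs in one stage, and along the path N8-C5 and C7-N8 change together. Along the path C2-C5 lags behind N8-C5.

We can also put the charges on the two atoms of the new bond side by side. The carbon has a charge of 0.06 e on C5 at the reactant end of the path and a charge of 0.13 e on C5 at the transition state. The nitrogen has a charge of -0.57 e on N8 at the reactant end of the path and a charge of -0.50 e on N8 at the transition state.

That leaves the height of the climb, and we fix our convention for it now. Energies are given in electronic energy at ωB97M-V/def2-TZVP//B3LYP-D3(BJ)/def2-SVP in the gas phase, unless something else is named, and a barrier is counted from the minimum at the reactant end of the path. Across the whole step the calculation has a 5.5 kcal/mol reaction energy in electronic energy between the minima at the two ends of the path at ωB97M-V/def2-TZVP//B3LYP-D3(BJ)/def2-SVP in the gas phase. On the geometries optimised at B3LYP-D3(BJ)/def2-SVP, the saddle point's and those of the minima on both sides, the barrier in electronic energy above the minimum at the reactant end of the path in the gas phase comes to 61.7 kcal/mol at B3LYP-D3(BJ)/def2-SVP, 66.0 kcal/mol at M06-2X/def2-TZVP and 66.1 kcal/mol at ωB97M-V/def2-TZVP. The blind forecast of 48.0 kcal/mol for the barrier in electronic energy above the minimum at the reactant end of the path at ωB97M-V/def2-TZVP//B3LYP-D3(BJ)/def2-SVP in the gas phase was 18.1 kcal/mol too low.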